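`COC(=O)c1ccc([C:7]2=[CH:1][O:4][C:5]2(C)C)cc1`

O4-C5 has to break, and no new bond forms between atoms that were apart. The rest is a reshuffle among atoms that stay joined: O4-C1 rises to a double bond, C7-C5 rises to a double bond, and C1-C7 drops to a single bond.

The reaction as drawn, with labels on the reacting atoms: `COC(=O)c1ccc([C:7]2=[CH:1][O:4][C:5]2(C)C)cc1>>COC(=O)c1ccc([C:7]([CH:1]=[O:4])=[C:5](C)C)cc1`.

The left side holds a four-membered ring with one oxygen in it. Going round that ring: C7, C1, O4, C5, and back to C7. C7 and C1 share the double bond there. C1 carries one hydrogen and is bonded to O4. C5 carries two methyl groups and is the saturated ring carbon tied to O4. C7 carries the benzene ring, and the ester group stands para to C7 on that benzene ring.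

On the right side the ring is gone. C1 is the carbon of an aldehyde, with O4 doubly bonded to it. O4 is bonded to C1 alone there. C7 links that aldehyde carbon to the benzene ring and is doubly bonded to C5. C5 stays bonded to C7 and to both methyl groups, and C1 keeps its hydrogen on both sides.

The step drawn here, read from left to right, is a four-electron ring opening of a 2H-oxete.

Conventions for these notes, for when I come back to them. What follows is electronic energy at B3LYP-D3(BJ)/def2-SVP in the gas phase wherever nothing else is named, with each barrier counted from the minimum at the reactant end of the path. By bond order is meant the Wiberg bond order in the IAO basis, by charge the IAO charge.

Along the path the bonds change in one stage.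

O4-C5 is the bond to read along the way. What are its length, its bond order and the energy near the opening of the stretch? At 2% of the stretch of the path in which the bonds change the electronic energy at B3LYP-D3(BJ)/def2-SVP in the gas phase is 9.7 kcal/mol above the minimum at the reactant end of the path, with O4-C5 at 1.61 Å (bond order 0.81).

At what point has O4-C5 gone through half of its change? O4-C5 reaches half of its change at 55% of the stretch of the path in which the bonds change.

Where does the transition state lie? The transition state lies at 62% of that stretch.

How far has the bond change come there? Judged by how far the bond change has come at the transition state, 60% (under 40% early, over 60% late), the transition state is central; the per cent of the stretch says where it lies on the way, which is another measure.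

How high is the saddle point? The calculation gives a barrier of 24.0 kcal/mol in electronic energy above the minimum at the reactant end of the path at B3LYP-D3(BJ)/def2-SVP in the gas phase. Right beside it stands a barrier of 27.8 kcal/mol in electronic energy above the minimum at the reactant end of the path at ωB97M-V/def2-TZVP//B3LYP-D3(BJ)/def2-SVP in the gas phase.

How far does the stretch take O4-C5? At 99% of the stretch of the path in which the bonds change the electronic energy at B3LYP-D3(BJ)/def2-SVP in the gas phase is 18.0 kcal/mol above the minimum at the reactant end of the path, with O4-C5 at 2.37 Å (bond order 0.12). At 99% of that stretch the path is not yet at its end: the energy there lies 36.2 kcal/mol above the minimum at the product end of the path. For the step as drawn, the calculation finds a reaction energy of -18.2 kcal/mol in electronic energy between the minima at the two ends of the path at B3LYP-D3(BJ)/def2-SVP in the gas phase.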